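Rings first. I see `C1=C(C[C@H](OC(=O)NC2CCCCC2)[C@@]2(COCOC)[C@@H]1C[C@H](C(C)(C)[C:2]([N:5]1[CH2:1]COC[CH2:3]1)=[O:4])C=C2)C`, case A. A pair of cyclohexene rings shares one bond. A carbon of that shared bond carries an ether arm with a methoxy tip. One ring carries a methyl group and a carbamate with a cyclohexyl ring on its nitrogen. The other ring carries the arm I care about: a carbon with a pair of methyl groups, then the carbonyl carbon C2, then N5 inside a morpholine ring.

Now I look at `[C:10](/C=C/c1cc(cc(c1)Cl)Cl)(=[O:7])[N:9]1[CH2:6][C@@H]2[C@H]([CH2:8]1)[C@H]2CNC(=O)c1cc2c([nH]c(=O)o2)cc1`, case B. A cyclopropane shares one bond with a pyrrolidine. N9 sits in the pyrrolidine and bears the carbonyl carbon C10. From the cyclopropane a methylene leads to a second amide, which ends in a benzoxazolone. The nitrogen of that second amide carries a hydrogen.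

What is alike? Both N5 and N9 sit in a ring, and both carbonyl carbons sit outside it. Each of these nitrogens is bonded to three carbons and carries no hydrogen. Each has a pair of ring methylene neighbours: C1 and C3 on N5, C6 and C8 on N9. Each carbonyl carbon holds one oxygen: O4 on C2, O7 on C10.

What differs? C2 is bonded to a quaternary carbon. C10 is bonded to an alkene carbon, and that alkene leads to a dichlorophenyl ring. C1 and C3 each lead through a methylene to the ring oxygen. C6 and C8 each meet a cyclopropane carbon.

The step, each time, is a turn about the carbon-nitrogen bond of a tertiary amide. I want numbers now. Behind both energies and geometries stands the neural network potential OrbMol v2. I begin with case A and follow its axis. C1 and C3 of case A trade places: C1 is on the side of O4 in the starting form, C3 in the final form. C2-N5 of case A moves from 1.37 Å through 1.44 Å at the top of the barrier to 1.37 Å. I turn to the cost. Barriers count from the starting form, in gas-phase electronic energy. I write down a climb of 11.9 kcal/mol to the saddle point for case A. One starting conformer of each molecule was followed. The end minus the start of case A comes to 0.4 kcal/mol, and the two count as level. I pause on the method. The potential imitates ωB97M-V in def2-TZVPD.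

Case B comes next, with the same bookkeeping. The side of O7 of case B is held by C8 in the starting form and by C6 in the final form. C10-N9 of case B reads 1.43 Å at the top of the barrier, against 1.36 Å in the starting form and 1.36 Å in the final form. My notes now gain a barrier of 17.9 kcal/mol for case B. The end minus the start of case B is 0.2 kcal/mol, too little to call one the lower.

I set the pair side by side. Case B has the higher barrier, 6.0 kcal/mol above that of case A. I hold that gap with care. These are different molecules, so a gap in barrier need not come from the axis alone. The nitrogen rings and the carbonyl neighbours both change between the drawings, and I keep my map honest. Each molecule has a single computed transition state here, and more may exist.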